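The forecaster could see the structures and the bonds that change, and it could see no number of the calculation. The reaction as drawn is `O=C[c:7]1[cH:5][cH:9]o[cH:8]1.FC(F)[CH:4]=[O:6]>>O=C[C:7]1=[CH:5][C@H:9]2O[C@@H:8]1[C@H:4](C(F)F)[O:6]2`.

The step drawn here, read from left to right, is a hetero-Diels-Alder reaction of a diene with a heterodienophile.

Partner A is `O=C[c:7]1[cH:5][cH:9]o[cH:8]1`, which bears C5, C7, C8 and C9, and partner B is `[O:6]=[CH:4]C(F)F`, which bears C4 and O6.

What can be read off the drawing? Partner A is a five-membered ring with one oxygen, and a formyl group stands on C7. C8 and C9 both sit next to the ring oxygen. Partner B has a carbonyl group, C4 to O6, and C4 bears a difluoromethyl group. Two bonds form, C8-C4 and C9-O6. C4-O6 drops to a single bond, C7-C5 rises to a double bond, and C8-C7 and C5-C9 drop to single bonds. A new ring of six atoms closes through C8, C7, C5, C9, O6 and C4, and the old ring oxygen stays as a bridge between C8 and C9.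

How high should the climb be? The forecaster reasoned that the five-membered ring must give up its stabilisation and that a carbonyl group is a less willing partner than an alkene. It reasoned that the difluoromethyl group should make C4 strongly electrophilic, and that the formyl group on C7 should reduce the nucleophilicity of the ring. The forecaster judged these pulls against each other and guessed a barrier above the separated molecules.

What should the new bonds look like at the transition state? The forecaster mistook C8 for the more nucleophilic end of the ring, which is C9 because the formyl group draws density from C8, and so reasoned that C8-C4 should be fairly advanced. It expected C9-O6 to lag, with the oxygen lone pairs only loosely engaging C9. The forecaster guessed a length for each of the two bonds.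

Where on the path should the transition state sit? The forecaster judged that the cost to the ring and the activated carbonyl should balance, so it expected a central transition state.

Now the energies. The setting, unless another is named: electronic energy, ωB97M-V/def2-TZVP//B3LYP-D3(BJ)/def2-SVP, the gas phase, with a barrier measured from the separated molecules. The step comes with a -4.6 kcal/mol reaction energy in electronic energy between the separate, relaxed molecules of the two sides at ωB97M-V/def2-TZVP//B3LYP-D3(BJ)/def2-SVP in the gas phase. For the climb, the calculation gives a barrier that comes to 20.4 kcal/mol in electronic energy above the separated molecules at ωB97M-V/def2-TZVP//B3LYP-D3(BJ)/def2-SVP in the gas phase. The blind forecast of 28.0 kcal/mol for the barrier in electronic energy above the separated molecules at ωB97M-V/def2-TZVP//B3LYP-D3(BJ)/def2-SVP in the gas phase turned out 7.6 kcal/mol too high.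

Next, the geometry of the saddle point. The optimised structure has C8-C4 at 1.84 Å at the transition state. The forecast of 2.02 Å for C8-C4 turned out 0.18 Å too long. The same structure has C9-O6 at 2.08 Å. The forecast of 2.40 Å for C9-O6 turned out 0.32 Å too long. The finished bicycle has C8-C4 at 1.56 Å at the product end of the path and C9-O6 at 1.45 Å.

Which way does electron density move between the two molecules? Charges are IAO charges and bond orders are Wiberg bond orders in the IAO basis, at B3LYP-D3(BJ)/def2-SVP. In the frontier orbitals, the gap from the HOMO of partner B to the LUMO of partner A at B3LYP-D3(BJ)/def2-SVP, 6.3 eV, is larger than the gap from the HOMO of partner A to the LUMO of partner B at B3LYP-D3(BJ)/def2-SVP, 5.0 eV. Partner A has given up 0.30 e of charge at the transition state, and partner B has taken up 0.30 e of charge at the transition state. On the carbonyl oxygen, the calculation finds -0.34 e on O6 at the reactant end of the path and -0.48 e on O6 at the transition state. At the ring carbon that meets this oxygen, it finds 0.03 e on C9 at the reactant end of the path and 0.17 e on C9 at the transition state.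

How far have the bonds come at the saddle point? The bond order of C8-C4 at the transition state, 0.59, is larger than that of C9-O6, 0.33. C8-C4 has made 62% of its change in bond order at the transition state, and C9-O6 has made 36% of its change in bond order. Around the old ring, the structure carries a bond order of 1.52 for C7-C5, a bond order of 1.15 for C8-C7 and a bond order of 1.26 for C5-C9. The carbonyl group of partner B keeps a bond order of 1.35 for C4-O6. Along the path the bonds change in one stage. The two forming bonds have made 49% of their change in bond order on average at the transition state, and the computed path has a synchronicity of 0.73 at the transition state. The blind forecast that the transition state would be central holds: the transition state is central.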